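`C[SiH:4](C)[CH2:7]/[CH:9]=[CH:3]/c1ccccc1Cl`

Bonds to make and break: Si4-C3 and Si4-C7, in `C[SiH:4](C)[CH2:7]/[CH:9]=[CH:3]/c1ccccc1Cl>>C[SiH:4](C)[C@@H:3](c1ccccc1Cl)[CH:9]=[CH2:7]`. The step drawn here, read from left to right, is a 1,3-silyl shift of an allylsilane.

The reactant, `C[SiH:4](C)[CH2:7]/[CH:9]=[CH:3]/c1ccccc1Cl`, is built on a chain of three carbons, C7, C9 and C3, with silicon at one end and a benzene ring at the other. C7 is a methylene carbon, bonded to Si4 and to C9. C9 and C3 each carry one hydrogen and share the double bond, drawn trans, with C7 on one side of it and the benzene ring on the other. Si4 carries two methyl groups and one hydrogen besides C7. The benzene ring is joined to C3 through one ring carbon, and the chlorine stands on the ring carbon next to that one. No atom in the reactant or the product carries a formal charge, and both have the same molecular formula. The two methyl groups and the hydrogen on Si4 stay in place, and so do the benzene ring and its chlorine.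

Four bonds change. Si4-C7 breaks, which leaves C7 bonded to C9 and to its two hydrogens. Si4-C3 forms at the carbon that holds the benzene ring. C9-C3 drops to a single bond, and C7-C9 rises to a double bond. Si4 has four bonds on both sides of the arrow.

New in the product, `[CH2:7]=[CH:9][C@H:3](c1ccccc1Cl)[SiH:4](C)C`, are a terminal vinyl group made of C9 and C7 and a stereocentre at C3, which now bears Si4, C9, the benzene ring and one hydrogen, with one configuration drawn.

Both barriers count from the reactant at its lowest located minimum, at B3LYP-D3(BJ)/def2-SVP in the gas phase, with geometries and harmonic frequencies of that level; in this class one molecule passes through the saddle point. Zero-point energy is what a molecule's vibrations keep at absolute zero; a barrier takes in its change from starting point to saddle point. A correction of -1.0 kcal/mol leads from 46.4 kcal/mol in electronic energy to 45.4 kcal/mol with zero-point energy. Over 145 counted reactions of the class: a median of -1.1 kcal/mol, -1.3 kcal/mol to -0.9 kcal/mol for four in five. For a further reaction of the class: its electronic barrier less 1.1 kcal/mol, margin 0.2 kcal/mol: enough in at least four of five counted reactions. 46.4 kcal/mol less 1.1 kcal/mol leaves 45.3 kcal/mol; computed: 45.4 kcal/mol; the gap, 0.1 kcal/mol, lies inside the margin.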